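On the alkyne side of `[CH:4]#[N+:2][CH2-:9].Fc1c(F)c(F)c(C[C:7]#[CH:6])c(F)c1F>>Fc1c(F)c(F)c(C[C:7]2=[CH:6][CH2:9][N:2]=[CH:4]2)c(F)c1F`, C7 carries a methylene link to a pentafluorophenyl ring and C6 carries a hydrogen. On the other side, C4 bears one hydrogen, C9 is a methylene end with the formal negative charge, and N2 sits between them with the formal positive charge. The step drawn here, read from left to right, is a 1,3-dipolar cycloaddition of a nitrile ylide to an alkyne. Partner A is `[CH:4]#[N+:2][CH2-:9]`, which bears N2, C4 and C9, and partner B is `[CH:6]#[C:7]Cc1c(F)c(F)c(F)c(F)c1F`, which bears C6 and C7.

What has to change? Two bonds have to form, C4-C7 and C9-C6. C7-C6 and N2-C4 are drawn triple on the left and double on the right. The product carries a five-membered ring.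

What might the groups do to the two new bonds? The forecaster reasoned that C9 would be the nucleophilic end of partner A, probably mistakenly, since in a simple nitrile ylide that end is usually the nitrile carbon, here C4. It expected C6 to be the more electrophilic alkyne carbon and to pair with C9. The forecaster argued that the group on C7 would push the C4-C7 contact outward. It concluded that C9-C6 would be clearly ahead at the transition state, and that C4-C7 would be noticeably longer. The forecaster thought that a nitrile ylide should be very reactive toward even an unactivated alkyne, and that the barrier should be low.

None of that can be accepted before the geometry is known, so how long are the two contacts? The optimised transition state has 2.45 Å for C4-C7 and 2.44 Å for C9-C6 at the transition state. The forecast of 2.55 Å for C4-C7 came out 0.10 Å too long, which counts as a hit. At C6, the forecast of 2.25 Å for C9-C6 came out 0.19 Å too short. The path ends with a C4-C7 distance of 1.48 Å at the product end of the path and a C9-C6 distance of 1.50 Å.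

How much bonding stands behind those distances? A distance cannot answer that, and a bond order is needed. The bond orders are of Wiberg's kind, in the IAO basis and the charges are IAO charges, at B3LYP-D3(BJ)/def2-SVP. In the calculation, the bond order of C4-C7 at the transition state, 0.21, and that of C9-C6, 0.22, are about the same. The two forming bonds have made 20% of their change in bond order on average at the transition state. On the relative progress of the forming bonds, the blind forecast that C9-C6 would be further along than C4-C7 at the transition state does not hold: at the transition state, C9-C6 and C4-C7 are about equally far along. This is an early transition state, and along the path the bonds change in one stage.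

Have the bonds already present begun to give way? The same structure carries a bond order of 2.64 for C7-C6 at the transition state and a bond order of 1.48 for N2-C9.

Which pair of frontier orbitals deserves attention? The gap from the HOMO of partner A to the LUMO of partner B at B3LYP-D3(BJ)/def2-SVP, 4.7 eV, is smaller than the gap from the HOMO of partner B to the LUMO of partner A at B3LYP-D3(BJ)/def2-SVP, 6.8 eV.

How high is the climb? A height means nothing until its terms are fixed. Unless something else is named, an energy here is an electronic energy at ωB97M-V/def2-TZVP on geometries from B3LYP-D3(BJ)/def2-SVP in the gas phase and a barrier is counted from the separated molecules. The calculation gives a 7.6 kcal/mol barrier at ωB97M-V/def2-TZVP//B3LYP-D3(BJ)/def2-SVP in the gas phase, in electronic energy, above the separated molecules. The blind forecast of 10.0 kcal/mol for the barrier in electronic energy above the separated molecules at ωB97M-V/def2-TZVP//B3LYP-D3(BJ)/def2-SVP in the gas phase came out 2.4 kcal/mol too high.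

What is paid for in that climb, and what comes back? The electronic distortion energy of partner B at B3LYP-D3(BJ)/def2-SVP in the gas phase, 6.8 kcal/mol, is smaller than that of partner A, 10.0 kcal/mol. Against that, the two partners offer an electronic interaction energy of -11.3 kcal/mol between the two distorted partners at the transition state at B3LYP-D3(BJ)/def2-SVP in the gas phase. The 10.0 kcal/mol of electronic energy to distort partner A, the 6.8 kcal/mol of electronic energy to distort partner B and the electronic interaction energy of -11.3 kcal/mol between them add up to the barrier of 5.5 kcal/mol in electronic energy above the separated molecules at B3LYP-D3(BJ)/def2-SVP in the gas phase.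

Where does the step end? The ring closes with a reaction energy of -96.6 kcal/mol at ωB97M-V/def2-TZVP//B3LYP-D3(BJ)/def2-SVP in the gas phase, in electronic energy, between the separate, relaxed molecules of the two sides.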